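What can be read off before any energy is known? Start with the drawing: `CC(C)[C:1](=[O:2])[CH:7]=[C:4]=[O:3].CO[C:10]#[CH:8]>>CO[c:10]1[c:4](=[O:3])[cH:7][c:1](C(C)C)[o:2][cH:8]1`. On the left, C1 carries an isopropyl group and the carbonyl oxygen O2. C7 links C1 to the ketene carbon C4, which bears O3. In the second molecule a methoxy group sits on C10, and the other alkyne carbon, C8, carries a hydrogen. Two bonds form, O2-C8 and C4-C10. As drawn, from left to right, this step is a [4+2] cycloaddition of an alpha-oxoketene with an alkyne to a 4H-pyran-4-one.

What should a reader make of these groups? The forecaster reasoned that the methoxy group would push electron density onto C8. It reasoned that the ketene would be electrophilic at C4 and nucleophilic at O2. The forecaster pictured C4-C10 running ahead of O2-C8 in a polar transition state. It reasoned that such a path would keep the barrier down. It thought the isopropyl group on C1 would change little. For the energy of the whole step, the forecaster reasoned that trading the ketene and an alkyne pi bond for two new sigma bonds should make the reaction energy strongly negative. It expected conjugation around the new ring to add to that.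

How high is the barrier, then, and counted from where? The level is ωB97M-V/def2-TZVP//B3LYP-D3(BJ)/def2-SVP in the gas phase and the energies are given in electronic energy, unless something else is named; a barrier is counted from the separated molecules. The calculation arrives at a barrier of 25.7 kcal/mol in electronic energy above the separated molecules at ωB97M-V/def2-TZVP//B3LYP-D3(BJ)/def2-SVP in the gas phase. The blind forecast of 15.0 kcal/mol for the barrier in electronic energy above the separated molecules at ωB97M-V/def2-TZVP//B3LYP-D3(BJ)/def2-SVP in the gas phase was 10.7 kcal/mol too low.

Is a bare electronic barrier all that has to be known? Zero-point energy is the vibrational energy that a molecule keeps even at absolute zero. With that term included, the saddle point has a barrier of 26.9 kcal/mol in electronic energy with zero-point energy above the separated molecules at ωB97M-V/def2-TZVP//B3LYP-D3(BJ)/def2-SVP in the gas phase. Enthalpy comes next, with a barrier of 26.3 kcal/mol in enthalpy above the separated molecules at ωB97M-V/def2-TZVP//B3LYP-D3(BJ)/def2-SVP in the gas phase. What about free energy? Here the saddle point has a barrier of 39.2 kcal/mol in free energy (harmonic, 1 atm) above the separated molecules at ωB97M-V/def2-TZVP//B3LYP-D3(BJ)/def2-SVP in the gas phase. Does the handling of the low modes matter? Their treatment yields a barrier of 40.0 kcal/mol in free energy (low modes after Grimme, 1 atm) above the separated molecules at ωB97M-V/def2-TZVP//B3LYP-D3(BJ)/def2-SVP in the gas phase. The standard state is the next thing to ask about. The harmonic route comes to a barrier of 37.3 kcal/mol in free energy (harmonic, 1 M) above the separated molecules at ωB97M-V/def2-TZVP//B3LYP-D3(BJ)/def2-SVP in the gas phase. The route after Grimme comes to a barrier of 38.1 kcal/mol in free energy (low modes after Grimme, 1 M) above the separated molecules at ωB97M-V/def2-TZVP//B3LYP-D3(BJ)/def2-SVP in the gas phase.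

A sceptic also asks what the choice of method does while the geometries stay fixed. On the geometries optimised at B3LYP-D3(BJ)/def2-SVP, the saddle point's and those of the minima on both sides, the barrier in electronic energy above the separated molecules in the gas phase comes to 18.0 kcal/mol at B3LYP-D3(BJ)/def2-SVP, 17.0 kcal/mol at B3LYP-D3(BJ)/6-31G(d), 26.3 kcal/mol at ωB97X-D/6-311+G(d,p), 27.4 kcal/mol at ωB97X-D/def2-TZVP and 25.7 kcal/mol at ωB97M-V/def2-TZVP. How large is the step away from the geometries' own level? Set against B3LYP-D3(BJ)/def2-SVP, ωB97X-D/6-311+G(d,p)//B3LYP-D3(BJ)/def2-SVP raises the barrier, counted from the separated molecules, by 8.3 kcal/mol, both in electronic energy in the gas phase. Likewise, set against B3LYP-D3(BJ)/def2-SVP, ωB97X-D/def2-TZVP//B3LYP-D3(BJ)/def2-SVP raises the barrier, counted from the separated molecules, by 9.4 kcal/mol, both in electronic energy in the gas phase.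

Where does the step lead? The path ends with a reaction energy in electronic energy between the minima at the two ends of the path at ωB97M-V/def2-TZVP//B3LYP-D3(BJ)/def2-SVP in the gas phase that comes to -57.4 kcal/mol. The geometries' own level shows a reaction energy in electronic energy between the minima at the two ends of the path at B3LYP-D3(BJ)/def2-SVP in the gas phase that comes to -62.2 kcal/mol. The separated molecules come with a reaction energy in electronic energy between the separate, relaxed molecules of the two sides at ωB97M-V/def2-TZVP//B3LYP-D3(BJ)/def2-SVP in the gas phase that comes to -61.2 kcal/mol. The blind forecast of -58.0 kcal/mol for the reaction energy in electronic energy between the separate, relaxed molecules of the two sides at ωB97M-V/def2-TZVP//B3LYP-D3(BJ)/def2-SVP in the gas phase was 3.2 kcal/mol too high.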